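`[CH2:9]=[N+:3]=[N-:2].Fc1cc(F)cc(C[C:5]#[CH:7])c1>>Fc1cc(F)cc(C[C:5]2=[CH:7][N:2]=[N:3][CH2:9]2)c1`

`COC(=O)[CH:9]=[N+:3]=[N-:2].Fc1cc(F)cc(C[C:5]#[CH:7])c1>>COC(=O)[C@H:9]1[N:3]=[N:2][CH:7]=[C:5]1Cc1cc(F)cc(F)c1`

One class holds both reactions shown: taken from left to right as drawn, either one is a 1,3-dipolar cycloaddition of a diazo compound to an alkyne.

A single change separates the two structures: C9 carries two hydrogen atoms in the hydrogen member, and in the methoxycarbonyl member one of these is replaced by a methoxycarbonyl group. The left-hand side of each member holds two molecules. One is a diazo compound, a chain of C9, N3 and N2 joined by double bonds, with a positive formal charge on N3 and a negative one on N2. The other, common to both members, is a terminal alkyne: C5 is triple-bonded to C7, C7 bears a hydrogen atom, and C5 bears a methylene group that links it to a phenyl ring with two fluorine substituents. The right-hand side of each member holds one molecule, with a five-membered ring of C9, N3, N2, C7 and C5 in which N3 and N2 carry no formal charge. Two bonds form, in both members alike: C9-C5 and N2-C7 are new on the right-hand side. C9-N3 drops to a single bond and C5-C7 drops to a double bond; no pair of labelled atoms loses its bond. The methoxycarbonyl group sits on an atom whose bonds change: through its carbonyl carbon it is bonded to C9, the end of the diazo chain on the left-hand side and a ring carbon between N3 and C5 on the right-hand side.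

Neither the kind of energy nor the medium changes: each number is an electronic reaction energy in the gas phase; reactants and products keep the structures optimised at B3LYP-D3(BJ)/def2-SVP, at whichever level their energy is computed; either member's reaction energy is a difference between the separate, relaxed molecules of the two sides: right-hand side less left-hand side; two reaction energies within 1.0 kcal/mol of each other are too close to call; otherwise the more negative one is named as the lower. At M06-2X/def2-TZVP the reaction energy of the hydrogen member is -51.7 kcal/mol and that of the methoxycarbonyl member -43.2 kcal/mol; the difference comes to 8.5 kcal/mol, and the lower value belongs to the hydrogen member. The reaction energies at ωB97M-V/def2-TZVP are -56.4 kcal/mol (the hydrogen member) and -49.3 kcal/mol (the methoxycarbonyl member); the difference comes to 7.1 kcal/mol, and the lower value belongs to the hydrogen member. The difference, the methoxycarbonyl member's reaction energy less the hydrogen member's, is what a formal exchange would cost or give: the methoxycarbonyl member's reaction forwards together with the hydrogen member's backwards. The step from M06-2X/def2-TZVP to ωB97M-V/def2-TZVP changes the reaction energy of the hydrogen member by -4.7 kcal/mol and that of the methoxycarbonyl member by -6.1 kcal/mol; the difference reads +8.5 kcal/mol at M06-2X/def2-TZVP and +7.1 kcal/mol at ωB97M-V/def2-TZVP and so changes by 1.4 kcal/mol. For this class the count runs over 566 pairs, which draw on 491 reactions: this change of level shifts a reaction energy by 5.2 kcal/mol and the difference within a pair by 0.4 kcal/mol, median sizes; in eight pairs out of ten the difference changes by at most 0.7 kcal/mol; a lower member can be named at M06-2X/def2-TZVP in 446 pairs: at ωB97M-V/def2-TZVP the same member is lower in 436, the other in none, and the call is too close in 10; this pair was itself counted for the class. If a further pair from the class is to be judged, carry the difference at M06-2X/def2-TZVP over unchanged; eight times out of ten the difference at ωB97M-V/def2-TZVP lies within 0.7 kcal/mol of that; the ranking is kept in 436 of 446 ranked pairs; one reaction energy alone shifts by 5.2 kcal/mol in the median, at least double the 0.4 kcal/mol of a difference; the accuracy of either level is not what these counts test. This pair's own difference changes by 1.4 kcal/mol between the two settings, outside the rule's 0.7 kcal/mol; the ranking is the same both times: the hydrogen member lies lower at M06-2X/def2-TZVP and at ωB97M-V/def2-TZVP.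

How often such an estimate holds was counted on some computed cases of the class; for further cases it may hold less often.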